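A: Across this step every bond stays where it is, and the start and end are drawn alike, atom for atom. The same rings and the same substituents sit on both sides.

B: That leaves one thing to watch. The step, each time, is the passage of two joined aromatic rings through a common plane.

A: Where do our geometries and energies come from?

B: The energies and geometries were produced by OrbMol v2, a neural network potential.

A: Then take the three in turn, and read each drawing before any figure.

B: First comes compound P, `c1c[c:7]([c:6]([cH:3]c1F)-[c:2]1[n:5](C(C)C)c2c(C(=O)N([C@H]2c2c(C)cc(cc2)Cl)c2cc(ccc2C)Cl)[n:1]1)[O:4]C`. Its imidazole ring is fused to a lactam ring, and a fluorophenyl ring hangs from C2 through C6-C2. The fluorine sits on the carbon next to C3. Two chloromethylphenyl rings lie further out, one on the lactam nitrogen and one on the ring carbon bonded to that nitrogen.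

A: Next to the axis of compound P, N5 bears a branched alkyl carbon, N1 is bare, C7 bears a methoxy group and C3 bears a hydrogen. Going through the plane brings C7 of compound P past N1 and C3 past N5.

B: The twist about C6-C2 of compound P is about 60° in the starting form, 6° at the top of the barrier and about 55° in the final form.

A: Next is compound Q, `[c:8]1(-[c:10]2[n:11][nH]c(=S)[n:13]2-[c:12]2ccc(Cl)c(Cl)c2)[cH:9]ccc[c:14]1[O:15]C`. A methoxyphenyl ring meets a triazole ring through C8-C10. The triazole ring carries a thione group on the carbon bonded to N13, and a dichlorophenyl ring hangs from N13 through N13-C12.

B: Of the four atoms beside the axis of compound Q, C14 bears a methoxy group, C9 bears a hydrogen, N13 bears an aryl ring and N11 is bare. At the top of the barrier C14 of compound Q faces N11 and C9 faces N13.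

A: The twist of one ring against the other of compound Q reads 0° at the top of the barrier, against about 90° in the starting form and about 85° in the final form. A turn about N13-C12 of compound Q comes with the motion.

B: Last is compound R, `COc1c[cH:21][c:22]([c:16](c1)OC)-[n:23]1[c:24]([S:18]C)nn[c:19]1-[c:20]1ccc(cc1)Cl`. Here a dimethoxyphenyl ring sits on a triazole ring through N23-C22, with the second methoxy group para to C22. The sulfur S18 carries a methyl group, and the ring on C19 is a chlorophenyl ring, with its chlorine para to C20.

A: Of the four atoms beside the axis of compound R, C19 bears an aryl ring, C24 bears a sulfur substituent, C21 bears a hydrogen and C16 bears a methoxy group. In the flat form of compound R C24 lines up with C21, and C19 with C16.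

B: The angle between the two ring planes of compound R reads 6° at the top of the barrier, against about 65° in the starting form and about 65° in the final form. The group joined through C19-C20 of compound R turns as well.

A: With all three drawings read, how do the barriers rank?

B: Set the scale first. Gas-phase electronic energy is meant, counted from the starting minimum. The computation returns a barrier of 12.5 kcal/mol for compound P and a barrier of 6.9 kcal/mol for compound Q.

A: The last entry is a climb of 22.9 kcal/mol to the saddle point for compound R.

B: One starting conformer of each molecule was followed.

A: Now the contacts at each passage. At the top of the barrier, where C7 of compound P meets N1, O4···N1 is down to 2.56 Å. Where C14 of compound Q passes N11, O15···N11 closes to 2.59 Å at the top of the barrier. Where C24 of compound R passes C21, the nearest approach is S18···H21 at 2.17 Å.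

B: The barriers rise in the order compound Q, compound P, compound R.

A: And the far side of each step? The end of compound P lies at 0.1 kcal/mol against the start, which counts as level. The end of compound Q lies at 0.7 kcal/mol against the start, which counts as level.

B: A single transition state was located for each molecule, and more may exist.

A: The end of compound R lies at 0.0 kcal/mol against the start, which counts as level. Which reference stands behind these energies?

B: The potential imitates ωB97M-V in def2-TZVPD.

A: Does anything else enter those barrier figures?

B: These molecules differ in more than the groups beside the axis.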